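In `O=[C:6]([CH:5]=[N+:3]=[N-:2])[CH2:8]Cc1ccccc1>>[N:2]#[N:3].O=[C:6]=[CH:5][CH2:8]Cc1ccccc1`, C8-C5 forms, C8-C6 breaks and C5-N3 breaks. As drawn, from left to right, this step is a Wolff rearrangement. One molecule stands left of the arrow and two stand right of it. The reactant `[N-:2]=[N+:3]=[CH:5][C:6](=O)[CH2:8]Cc1ccccc1` is a diazo ketone. C6 is the carbonyl carbon: it carries the oxygen and has two carbon neighbours, C5 and C8. C5 is the diazo carbon, with one hydrogen, a single bond to C6 and a double bond to N3. N3 bears the formal positive charge, and the terminal nitrogen N2 bears the formal negative charge. C8 is a methylene carbon; beyond it stands a further methylene group, which carries a phenyl ring of six carbons. The carbon-oxygen double bond at C6 stands on both sides of the arrow, as do the hydrogen on C5 and the bond from C8 to the further methylene group. In the one step drawn, C5-N3 breaks, and N3 departs with N2 as `[N:2]#[N:3]`, dinitrogen, a neutral molecule with a triple bond between N3 and N2. C8-C6 breaks as well, and the new bond C8-C5 places C8, with its chain, on the neighbouring carbon. C6-C5 rises to a double bond. The remaining product `O=[C:6]=[CH:5][CH2:8]Cc1ccccc1` is a ketene, with two double bonds at C6, one to oxygen and one to C5. C5 now bears its hydrogen and the carbon chain in the place that nitrogen held.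

Both barriers count from the reactant at its lowest located minimum, at B3LYP-D3(BJ)/def2-SVP, with geometries and harmonic frequencies of that level, as an ideal gas at 298.15 K and 1 atm; in this class one molecule passes through the saddle point. A Gibbs free energy of activation adds to the electronic barrier the changes in zero-point energy, thermal enthalpy and, times minus the temperature, entropy. This reaction's barrier: 44.0 kcal/mol in electronic energy, 40.4 kcal/mol in free energy; the correction is -3.6 kcal/mol. The entropy term alone comes to -0.6 kcal/mol: a single molecule keeps its translation and nearly all its rotation on the way to the saddle point. Four in five of 104 counted reactions of the class show a correction from -5.6 kcal/mol to -3.6 kcal/mol, median -4.9 kcal/mol; here it lies at the upper end of that range. Taking 4.9 kcal/mol off the electronic barrier of each of these reactions gave the one in free energy to within 1.3 kcal/mol in at least four cases in five: the margin to keep. 44.0 kcal/mol less 4.9 kcal/mol leaves 39.1 kcal/mol; computed: 40.4 kcal/mol; the gap, 1.3 kcal/mol, lies inside the margin. This step's electronic barrier is better taken from ωB97M-V/def2-TZVP, which on the same geometries gives 35.2 kcal/mol.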